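A forecaster looking at this case could see the drawn structures, the bonds that change, the level and the medium. It could see no number from the calculation, neither an energy nor a distance. The reaction as drawn is `Clc1cccc([N:3]=[N+:2]=[N-:4])c1.CO/[CH:8]=[CH:9]/C#N>>CO[C@@H:8]1[N:3](c2cccc(Cl)c2)[N:2]=[N:4][C@H:9]1C#N`. As drawn, from left to right, this step is a 1,3-dipolar cycloaddition of an azide to an alkene. Partner A is `[N-:4]=[N+:2]=[N:3]c1cccc(Cl)c1`, which bears N2, N3 and N4, and partner B is `CO/[CH:8]=[CH:9]/C#N`, which bears C8 and C9. In partner A, N3 is the nitrogen bonded to the aryl ring, N2 is the central nitrogen and N4 is the terminal one. The aryl ring carries a chlorine meta to the azide, and that ring stays on N3 in the product. In partner B, C8 bears the methoxy group and C9 bears the cyano group, and the two carbons are joined by the double bond. Two bonds form in the drawing, N3-C8 and N4-C9, and they close a five-membered ring of N2, N3, N4, C8 and C9. In the same step C8-C9 drops to a single bond, and N3-N2 drops to a single bond.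

From the structures alone the forecaster reasoned that the methoxy group on C8 would donate electron density through oxygen into the double bond, while the cyano group on C9 would withdraw it. The forecaster argued that the double bond would then be polarized, with C9 as its nucleophilic end despite the cyano group there. The forecaster judged that the conjugated arrangement would funnel oxygen lone-pair density onto C9 and onto the nitrile. It reasoned that N4 would be the electrophilic end of the azide and that N3 would carry the larger share of the nucleophilic character. The forecaster expected this polarization to make N4-C9 the short forming bond at the transition state and N3-C8 the long one. The forecaster reasoned that this push and pull and the moderate reactivity of an aryl azide should ease the climb from the complex of the two partners. The forecaster concluded that both forming bonds would still be long relative to their final lengths, and that the transition state would be central.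

The calculation starts with the course of the path. The path runs in one stage. At the transition state the reacting atoms form a ring of five atoms. The optimised structure there has N3-C8 measuring 2.09 Å at the transition state. The forecast of 2.35 Å for N3-C8 proved 0.26 Å too long. For the bond at the other end of the ring, the calculation has N4-C9 measuring 2.11 Å. The forecast of 2.05 Å for N4-C9 proved 0.06 Å too short, which counts as a hit. In the closed ring the same two bonds appear as N3-C8 measuring 1.46 Å at the product end of the path and N4-C9 measuring 1.50 Å.

How far have these bonds come at the saddle point? Bond orders are Wiberg bond orders in the IAO basis and charges are IAO charges, at B3LYP-D3(BJ)/def2-SVP. The forming bonds appear as N3-C8 with a bond order of 0.34 at the transition state and N4-C9 with a bond order of 0.39. Inside the partners, the calculation has N3-N2 with a bond order of 1.37, N4-N2 with a bond order of 2.06 and C8-C9 with a bond order of 1.33. N3-C8 has made 36% of its change in bond order, and N4-C9 has made 40% of its change in bond order. The two forming bonds have made 38% of their change in bond order on average. Alongside that average stands a synchronicity of 0.94 at the transition state. The blind forecast that the transition state would be central does not hold: this is an early transition state.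

Turning to the frontier orbitals, the gap from the HOMO of partner A to the LUMO of partner B at B3LYP-D3(BJ)/def2-SVP, 5.6 eV, and the gap from the HOMO of partner B to the LUMO of partner A at B3LYP-D3(BJ)/def2-SVP, 5.6 eV, are about the same.

Now the energies. Unless something else is named, an energy here is an electronic energy at ωB97M-V/def2-TZVP on geometries from B3LYP-D3(BJ)/def2-SVP in the gas phase and a barrier is counted from the complex of the two partners. The whole step carries a reaction energy that comes to -17.1 kcal/mol between the minima at the two ends of the path, in electronic energy at ωB97M-V/def2-TZVP//B3LYP-D3(BJ)/def2-SVP in the gas phase. Reaching the saddle point takes distortion of both partners. The electronic distortion energy of partner A at B3LYP-D3(BJ)/def2-SVP in the gas phase, 24.9 kcal/mol, is larger than that of partner B, 10.4 kcal/mol. The 24.9 kcal/mol of electronic energy to distort partner A, the 10.4 kcal/mol of electronic energy to distort partner B and the electronic interaction energy of -19.5 kcal/mol between them add up to the barrier of 15.8 kcal/mol in electronic energy above the separated molecules at B3LYP-D3(BJ)/def2-SVP in the gas phase. The remaining question is the climb itself, and the calculation gives a barrier of 27.7 kcal/mol above the complex of the two partners, in electronic energy at ωB97M-V/def2-TZVP//B3LYP-D3(BJ)/def2-SVP in the gas phase. The blind forecast of 16.0 kcal/mol for the barrier in electronic energy above the complex of the two partners at ωB97M-V/def2-TZVP//B3LYP-D3(BJ)/def2-SVP in the gas phase proved 11.7 kcal/mol too low.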